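I start with what the forecaster had. It saw the structures and the bonds that change. It saw no number from the calculation. I look at the same drawing now.

`O=[N+]([O-])/[CH:9]=[CH:6]/[CH:7]=[CH:2]/CCCC[CH:3]=[CH2:8]>>O=[N+]([O-])[C@@H:9]1[CH2:8][C@@H:3]2CCCC[C@@H:2]2[CH:7]=[CH:6]1`

As drawn, from left to right, this step is an intramolecular Diels-Alder reaction.

I read the atoms in order. The diene runs C9, C6, C7, C2. The nitro group stands on C9. The alkene is the terminal C3=C8, and C8 is the methylene end. Four carbons link C2 to C3. So the chain can reach back to the diene. Two bonds form. C2-C3 is a new bond. C9-C8 is a new bond. C7-C6 rises to a double bond. C2-C7 drops to a single bond. C6-C9 drops to a single bond. C3-C8 drops to a single bond. That is all I can read off the drawing.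

Now the forecaster's thinking. It reasoned that the nitro group would drain electron density from the diene. It mistook C9 for the most electrophilic carbon, though the nitro group makes the far carbon, C2, the electrophilic end of the diene. It expected C8 to be the most nucleophilic carbon of the alkene. From that pair it expected C9-C8 to run well ahead of C2-C3. The forecaster thought the tether would pull C2 and C3 toward each other. It expected the internal carbon C3 to be a poorer partner all the same. So C2-C3 should stay clearly the longer forming bond.

Then the barrier. The forecaster thought a nitro-bearing diene and an unactivated alkene would pay roughly the usual price of a tethered closure. It expected the cis ring fusion to add some eclipsing cost.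

Then the look of the transition state. The forecaster reasoned that one bond far along and one still loose would place it at neither extreme. It also expected a strongly exothermic step. It concluded that the transition state would be central.

I turn to the calculation and take one item at a time. The level is ωB97M-V/def2-TZVP//B3LYP-D3(BJ)/def2-SVP in the gas phase, the energies are given in electronic energy and a barrier is counted from the minimum at the reactant end of the path, unless something else is named. Over the whole step the balance is a reaction energy that comes to -44.6 kcal/mol between the minima at the two ends of the path, in electronic energy at ωB97M-V/def2-TZVP//B3LYP-D3(BJ)/def2-SVP in the gas phase. Now the climb. The calculation arrives at a barrier that comes to 17.5 kcal/mol above the minimum at the reactant end of the path, in electronic energy at ωB97M-V/def2-TZVP//B3LYP-D3(BJ)/def2-SVP in the gas phase. The blind forecast of 23.0 kcal/mol for the barrier in electronic energy above the minimum at the reactant end of the path at ωB97M-V/def2-TZVP//B3LYP-D3(BJ)/def2-SVP in the gas phase lies 5.5 kcal/mol over the calculated value.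

Next I want the saddle point itself. It carries a single imaginary frequency of 459i cm-1. C2-C3 makes up 51% of the stretching of the two forming bonds in the imaginary mode. C9-C8 makes up 49% of the stretching of the two forming bonds in the imaginary mode.

Now the distances, bond by bond. The optimised structure has C2-C3 at 2.28 Å at the transition state. The forecast of 2.55 Å for C2-C3 is 0.27 Å longer than the calculated value. On to the other new bond. Here I read C9-C8 at 2.27 Å. The forecast of 2.10 Å for C9-C8 is 0.17 Å shorter than the calculated value. I set the two side by side. C2-C3 at the transition state, 2.28 Å, and C9-C8, 2.27 Å, are about the same. For scale, the finished bicycle has C2-C3 at 1.56 Å at the product end of the path and C9-C8 at 1.55 Å.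

Last question: how far has everything come at the saddle point? By bond order is meant the Wiberg bond order in the IAO basis, by charge the IAO charge, at B3LYP-D3(BJ)/def2-SVP. The new bonds show a C2-C3 bond order of 0.33 at the transition state and a C9-C8 bond order of 0.32. Inside the diene I find a C7-C6 bond order of 1.40. The bonds drawn double in the reactant stand at a C2-C7 bond order of 1.47, a C6-C9 bond order of 1.45 and a C3-C8 bond order of 1.55. On average the two forming bonds stand at 33% of their change in bond order. C2-C3 and C9-C8 are about equally far along at the transition state. Along the path C2-C3 and C9-C8 change together, and the path has a single stage. The blind forecast that the transition state would be central does not hold: this is an early transition state.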